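`O=[c:3]1[o:4][n:5][c:6](-[c:1]2ccccn2)[o:9]1>>O=[C:3]=[O:4].c1cc[c:1]([N:5]=[C:6]=[O:9])nc1`

`O=[N+]([O-])c1ccc[c:1](-[c:6]2[n:5][o:4][c:3](=O)[o:9]2)c1>>O=[C:3]=[O:4].O=[N+]([O-])c1ccc[c:1]([N:5]=[C:6]=[O:9])c1`

One class holds both reactions shown: taken from left to right as drawn, either one is a loss of carbon dioxide from a dioxazolone to an isocyanate (the Lossen type).

One change separates the two structures: the group on C6, which is 2-pyridyl in the 2-pyridyl member and 3-nitrophenyl in the 3-nitrophenyl member. Left-hand side, both members: one molecule, a five-membered ring of two carbons, two oxygens and one nitrogen, plus a carbonyl oxygen outside the ring. With labels, the ring runs C3, O4, N5, C6, O9 and back to C3. The carbonyl oxygen sits on C3, and the group is attached to C6 through its ring atom C1. Right-hand side, both members: two molecules. One is carbon dioxide, built from C3, O4 and the carbonyl oxygen. The other is the isocyanate, with N5, C6 and O9 in a row and the group on N5.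

Bond changes, the same for both members. The new bond is C1-N5. C1-C6, N5-O4 and C3-O9 break. C6-O9 rises to a double bond. O4-C3 rises to a double bond.

Where the group sits: C1 belongs to the group and is itself an atom whose bonds change, on C6 at the left and on N5 at the right. In the 2-pyridyl member, the ring nitrogen is next to C1 on both sides. In the 3-nitrophenyl member, the nitro group is further off on both sides, on a ring carbon two bonds from C1.

Which member has the lower, that is the more negative, reaction energy is said only for differences above 1.0 kcal/mol; reactants and products keep their gas-phase structures, and the solvent model is applied to these in a single-point calculation; one definition serves both members: right-hand side less left-hand side, taken between the separate, relaxed molecules of the two sides; neither the kind of energy nor the level changes: each number is an electronic reaction energy at B3LYP-D3(BJ)/def2-SVP.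

The 2-pyridyl member's reaction energy in the gas phase amounts to -47.1 kcal/mol, the 3-nitrophenyl member's to -42.4 kcal/mol: the 2-pyridyl member is lower in reaction energy by 4.7 kcal/mol.

The 2-pyridyl member has a reaction energy of -44.9 kcal/mol in a conductor-like polarizable continuum model of acetonitrile, the 3-nitrophenyl member one of -41.5 kcal/mol: a difference of 3.4 kcal/mol, and the 2-pyridyl member lies lower.

The difference, the 3-nitrophenyl member's reaction energy less the 2-pyridyl member's, is what a formal exchange would cost or give: the 3-nitrophenyl member's reaction forwards together with the 2-pyridyl member's backwards.

From the gas phase to the conductor-like model of acetonitrile, +2.2 kcal/mol is the shift of the 2-pyridyl member's reaction energy and +0.9 kcal/mol that of the 3-nitrophenyl member's; the difference between the two changes by 1.3 kcal/mol, from +4.7 kcal/mol to +3.4 kcal/mol.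

From 190 reactions of this class 269 pairs were formed and counted: the median sizes are 1.1 kcal/mol for the shift of a reaction energy and 0.2 kcal/mol for the change of a difference; in eight pairs out of ten the change stays at 0.5 kcal/mol or less; for the 104 pairs that can be ranked in the gas phase, the ranking in the conductor-like model of acetonitrile is the same in 96, reversed in none and too close to call in 8; this pair was itself counted for the class.

For a pair of the class that was not counted, no correction is applied: the difference in the gas phase is taken over in the conductor-like model of acetonitrile, and eight times out of ten that misses by 0.5 kcal/mol or less; of the 104 ranked pairs the ranking survives in 96; single reaction energies are shifted at least twice as much, 1.1 kcal/mol against 0.2 kcal/mol in the median; the counts compare one setting with the other and give no verdict on the continuum model.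

The rule, applied to this pair, misses by 1.3 kcal/mol, outside the 0.5 kcal/mol allowed; the 2-pyridyl member stays the lower member, in the gas phase and in the conductor-like model of acetonitrile.

How often such an estimate holds was counted on some computed cases of the class; for further cases it may hold less often.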